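Student: If a paper quotes a barrier for this rearrangement, how much does the number depend on the level behind it?

Tutor: Let us begin with the molecule, `O[NH:7][C:4](=[O:1])[CH:8]=[CH2:2]`. The carbonyl carbon C4 carries the oxygen O1, the nitrogen N7 and the vinyl carbon C8. N7 bears a hydroxyl group and a hydrogen. C8 is joined by a double bond to the terminal methylene carbon C2. In the product, `O[NH:7][CH2:2][CH:8]=[C:4]=[O:1]`, the nitrogen with its hydroxyl group sits on C2, and C4 keeps only O1 and C8 as neighbours.

Which bonds have to change for that? N7-C4 breaks. N7-C2 forms. C8-C2 drops to a single bond, and C4-C8 rises to a double bond, so that C8, C4 and O1 end up as a chain of two double bonds. At the saddle point four of the labelled atoms, N7, C4, C8 and C2, form a ring, while C4-O1 lies outside it.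

The nitrogen thus has to let go of one end of a three-carbon chain and take hold of the other end in the same step. How high is the climb for such a move, and where does the product lie against the reactant? Here energies come in, and they need a convention: the level is B3LYP-D3(BJ)/def2-SVP in the gas phase and the energies are given in electronic energy, unless something else is named; a barrier is counted from the minimum at the reactant end of the path.

The saddle point and the minima on both sides of it were optimised once, and every other level is a single point on those structures. For the climb, keeping the structures of the saddle point and of the minima on both sides as B3LYP-D3(BJ)/def2-SVP gave them, the barrier in electronic energy above the minimum at the reactant end of the path in the gas phase is 58.3 kcal/mol at B3LYP-D3(BJ)/def2-SVP, 58.6 kcal/mol at B3LYP/def2-SVP and 59.7 kcal/mol at M06-2X/def2-TZVP.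

What does the dispersion term contribute? Between the two levels that share everything else, at B3LYP-D3(BJ)/def2-SVP, in electronic energy, the D3(BJ) dispersion term moves the barrier, counted from the minimum at the reactant end of the path, by 0.4 kcal/mol, which counts as about the same.

And the change to the remaining level? Here going from B3LYP-D3(BJ)/def2-SVP to M06-2X/def2-TZVP//B3LYP-D3(BJ)/def2-SVP, in electronic energy in the gas phase, raises the barrier, counted from the minimum at the reactant end of the path, by 1.4 kcal/mol.

Now the other end of the path. The level of the geometry yields a 16.2 kcal/mol reaction energy in electronic energy between the minima at the two ends of the path at B3LYP-D3(BJ)/def2-SVP in the gas phase. With the dispersion term left out, the result is a 16.1 kcal/mol reaction energy in electronic energy between the minima at the two ends of the path at B3LYP/def2-SVP//B3LYP-D3(BJ)/def2-SVP in the gas phase. The last single points put the product at a 12.4 kcal/mol reaction energy in electronic energy between the minima at the two ends of the path at M06-2X/def2-TZVP//B3LYP-D3(BJ)/def2-SVP in the gas phase.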